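`COc1cc2ncnc(Nc3ccc(Br)c(Cl)c3F)c2cc1[NH:2][C:6](=O)[C@@H:9]1CC[CH2:5][N:4]1[C:3]([CH:1]=[CH2:8])=[O:7]`

From the methoxy group at the far end of this structure, the walk crosses the quinazoline, whose pyrimidine ring holds an amino link to a phenyl ring bearing bromine, chlorine and fluorine. The carbon beside the methoxy carbon carries the amide nitrogen with H2, which leads to the carbonyl carbon C6 and on to C9, a member of the saturated ring that also holds C5 and N4. N4 carries the acryloyl group, in which C3 bears O7 and the vinyl group of C1 and C8. The step is a rotation about the carbon-nitrogen bond in a tertiary amide. The turning bond is C3-N4, between the acryloyl carbonyl carbon and the ring nitrogen. Structures and energies were computed with a neural network potential named OrbMol v2.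

The forecaster was given the kind of step, the drawing and a short note on the start, and no number. It took the vinyl group to face C5 at the outset, which let the anilide hydrogen H2 reach the carbonyl oxygen and close a hydrogen-bonded ring through C6, C9, N4 and C3, a contact it thought worth having in the gas phase as the aryl group made that hydrogen more acidic. Turning to the finish, it reasoned, swung the oxygen away from H2 and pushed the vinyl group toward the crowded substituent on C9, which placed the finish above the outset. It traced the barrier to breaking the conjugation of N4 with the carbonyl, starting from the usual climb of a pyrrolidine amide in the gas phase and trimming it a little for the competing vinyl group. At the top it pictured N4 pyramidalising, its lone pair accepting H2 and partly repaying the lost hydrogen bond, while the hydrogen bond at the outset added to the climb, and it judged that these effects roughly cancelled. It also pictured C3-N4 giving up its double-bond character at the top and stretching toward a single bond between a trigonal carbon and an amine-like nitrogen.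

Gas-phase electronic energy is meant, counted from the starting minimum. The calculation places a saddle point 15.6 kcal/mol above the start. A single starting conformer lies behind the barrier. On the barrier the forecaster said 17.0 kcal/mol, which is 1.4 kcal/mol too high. Counted from the start, the final form is 4.0 kcal/mol higher, and the barrier stands at 11.6 kcal/mol for the reverse step. On end minus start the forecaster said 3.0 kcal/mol, which is 1.0 kcal/mol too low. OrbMol v2 imitates ωB97M-V/def2-TZVPD.

The side of O7 is held by C9 at the outset and by C5 at the finish. C3-N4 moves from 1.35 Å through 1.44 Å at the top to 1.36 Å. The guess for the axis at the saddle point, 1.45 Å, turned out 0.01 Å too long. At the outset C3-O7 is 1.23 Å, at the top 1.21 Å, at the finish 1.22 Å. The total of the bond angles around N4 goes from 358° at the outset to about 330° at the top and to 358° at the finish. At the top both groups on N4 lean toward O7, one on each face of the carbonyl plane. The torsion angle O7-C3-N4-C5 goes from about 170° at the outset to 57° at the top and to about -5° at the finish, and the torsion O7-C3-N4-C9 moves from about 5° through -61° at the top to about -165°. At the outset the distance H2···O7 is 2.0 Å, at the top 2.9 Å, at the finish 5.6 Å. C1-C3 turns as well on the way: the tilt about C1-C3, counted from flat, reads about 5° at the top, against about 55° at the outset and about 65° at the finish. The group joined through C9-C6 turns as well. Just one of the two paths over the top was calculated.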